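`C[c:9]1[n:10][cH:7][cH:8][n:6][n:11]1.CC[C:3](C)=[CH2:1]>>CC[C@@:3]1(C)[C@:9]2(C)[N:10]=[CH:7][C@@H:8]([N:6]=[N:11]2)[CH2:1]1`

`C[c:9]1[n:10][cH:7][cH:8][n:6][n:11]1.C[C:3](C)=[CH2:1]>>C[C@:9]12[N:10]=[CH:7][C@H:8]([N:6]=[N:11]1)[CH2:1][C:3]2(C)C`

The pair shown is made of two reactions of a single class: each time, from left to right as drawn, a Diels-Alder reaction of an azine with an alkene or allene.

Shared by the ethyl member and the methyl member: the left-hand azine, a six-membered ring of N6, N11, C9, N10, C7 and C8 with a methyl group on C9. Also shared: an alkene partner with a methylene end at C1, doubly bonded to C3, and a methyl group on C3. The right-hand side of each is a single bicyclic product with bridgeheads C8 and C9, linked by three two-atom bridges: N10-C7, N11-N6 and C3-C1. Two bonds are new on the right, C9-C3 and C8-C1. No bond between labelled atoms is gone outright, but several change. C3-C1 drops to a single bond. In the ring, C9-N11, C9-N10, N6-C8 and C7-C8 each drop to a single bond, while N11-N6 and N10-C7 each rise to a double bond. The one group that differs: the ethyl member has an ethyl group on C3 where the methyl member has a second methyl group. On the left it sits on the alkene carbon C3; on the right it sits on C3 again, now a ring carbon bonded to C9 and C1, so directly on an atom whose bonds change.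

Gas phase and electronic energy are common to the four reaction energies; a reaction energy is, for both members, the difference between the separate, relaxed molecules of the two sides, left-hand side subtracted from right-hand side; structures are not part of the comparison: reactants and products are those optimised at B3LYP-D3(BJ)/def2-SVP for both levels; a difference of 1.0 kcal/mol or less is too close to call; above that, the lower reaction energy is the more negative or less positive one.

The ethyl member has a reaction energy of -11.7 kcal/mol at M06-2X/def2-TZVP, the methyl member one of -12.8 kcal/mol; the two differ by 1.1 kcal/mol, with the methyl member the lower.

At ωB97M-V/def2-TZVP the reaction energy of the ethyl member is -14.9 kcal/mol and that of the methyl member -15.6 kcal/mol, 0.7 kcal/mol from each other: no lower member is named.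

On paper, the methyl member's reaction forwards and the ethyl member's backwards add up to an exchange, whose energy is the methyl member's reaction energy less the ethyl member's.

The ethyl member's reaction energy shifts by -3.2 kcal/mol between M06-2X/def2-TZVP and ωB97M-V/def2-TZVP; the methyl member's shifts by -2.8 kcal/mol; with its sign, the difference is -1.1 kcal/mol before and -0.7 kcal/mol after the change, 0.4 kcal/mol apart.

From 277 reactions of this class 319 pairs were formed and counted: a pair's difference changes by a median of 0.3 kcal/mol, against 2.9 kcal/mol for a reaction energy alone, both as sizes; in eight pairs out of ten the change is 0.7 kcal/mol or less; for the 234 pairs that can be ranked at M06-2X/def2-TZVP, the ranking at ωB97M-V/def2-TZVP is the same in 206, reversed in none and too close to call in 28; the pairs counted for the class include this pair.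

If a pair is a new one of this class, the difference at M06-2X/def2-TZVP serves as the estimate at ωB97M-V/def2-TZVP, to within 0.7 kcal/mol eight times out of ten; the ranking is kept in 206 of 234 ranked pairs; a difference changes by 0.3 kcal/mol in the median, a reaction energy on its own shifts by 2.9 kcal/mol: at least twice as much; what is measured is the change of level, not the error of either level.

In this pair the difference changes by 0.4 kcal/mol, within the rule's 0.7 kcal/mol; at M06-2X/def2-TZVP the lower reaction energy belongs to the methyl member; at ωB97M-V/def2-TZVP the call is too close.

How often such an estimate holds was counted on some computed cases of the class; for further cases it may hold less often.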